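Two molecules stand to the left of the arrow, and what sits on their reacting atoms can be read from the drawing: `Br[C:5]([CH:10]=[C:6]=[O:3])=[O:2].[CH2:8]=[O:4]>>Br[C:5]1=[CH:10][C:6](=[O:3])[O:4][CH2:8][O:2]1`. As drawn, from left to right, this step is a [4+2] cycloaddition of an alpha-oxoketene with a carbonyl compound to a 1,3-dioxin-4-one.

The oxoketene, `Br[C:5]([CH:10]=[C:6]=[O:3])=[O:2]`, has a chain of three carbons. C5 at one end bears a bromine atom and is double-bonded to O2, the arrangement of an acid bromide. C10 in the middle bears one hydrogen and links C5 to C6. C6 at the other end is double-bonded to both C10 and O3, and it is the carbon of a ketene unit. The run O2, C5, C10, C6 supplies four atoms to the new ring. The carbonyl compound, `[CH2:8]=[O:4]`, is formaldehyde and supplies the other two: C8 bears two hydrogens and is double-bonded to O4, and neither atom carries any other group.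

Two bonds form. O2-C8 joins the oxygen of the acid bromide to the carbon of formaldehyde, and C6-O4 joins the ketene carbon to the oxygen of formaldehyde. C8-O4 drops to a single bond, O2-C5 drops to a single bond, and C10-C6 drops to a single bond, while C5-C10 rises to a double bond. No bond is drawn as breaking. The product, `[O:3]=[C:6]1[CH:10]=[C:5](Br)[O:2][CH2:8][O:4]1`, holds a new six-membered ring with two ring oxygens joined through one methylene carbon, C8. C5 now bears the bromine and O2, and C6 bears O3 as a carbonyl oxygen and O4 as a ring oxygen.

Both barriers are electronic energies in the gas phase, counted from the complex of the two partners, on geometries from B3LYP-D3(BJ)/def2-SVP. Counted from the separated molecules this step's barrier at M06-2X/def2-TZVP is 6.1 kcal/mol: the two first bind to a complex 4.1 kcal/mol below them, and it is from that complex that the climb to the saddle point starts; so the barriers here count from it. This step's barrier reads 10.2 kcal/mol at M06-2X/def2-TZVP and 9.5 kcal/mol at ωB97M-V/def2-TZVP, a move by -0.7 kcal/mol. Over 248 steps of the class, computed alike, that change has a median of -1.1 kcal/mol; its middle eight tenths run from -1.5 kcal/mol to -0.7 kcal/mol: this step lies at the upper edge of that span. A next step of this class computed alike: its barrier at M06-2X/def2-TZVP plus the class's median, give or take 0.4 kcal/mol, is what to expect at ωB97M-V/def2-TZVP: it held in eight of ten or more of these steps. For this step the sum is 9.1 kcal/mol and the barrier at ωB97M-V/def2-TZVP 9.5 kcal/mol: 0.4 kcal/mol apart, within the allowance; taken as it is, the barrier at M06-2X/def2-TZVP misses that at ωB97M-V/def2-TZVP by 0.7 kcal/mol; this step is one of the 248 steps counted.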